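`C/[N:3]=[C:8](\C1CC1)[N-:2][N+:6]#[C:9]c1ccccc1Cl`

Start with the atoms that have to meet. C9 carries an ortho-chlorophenyl group and is triple-bonded to N6, which bears the formal positive charge. N6 is joined to N2, which bears the formal negative charge. N2 is joined to C8, which carries a cyclopropyl group and is double-bonded to N3, and N3 carries a methyl group. The reaction as drawn is `C/[N:3]=[C:8](\C1CC1)[N-:2][N+:6]#[C:9]c1ccccc1Cl>>C[n:3]1[c:8](C2CC2)[n:2][n:6][c:9]1-c1ccccc1Cl`. The step drawn here, read from left to right, is a ring closure of an N-imidoyl nitrile imine to a 4H-1,2,4-triazole. C9-N3 is the new bond. N2-C8 gains double-bond character, N6-C9 drops from a triple to a double bond, and C8-N3 drops to a single bond. The product holds a five-membered ring.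

What has to be known before a barrier for this closure means anything? How high is the saddle point between these two ends? From which starting point is that height counted? What does the height become at other levels of theory, and in a continuum solvent? And where does the path end?

Any height needs its terms fixed before it is quoted: unless the sentence names something else, read every energy as electronic energy at ωB97M-V/def2-TZVP on geometries from B3LYP-D3(BJ)/def2-SVP in the gas phase and every barrier as measured from the reactant at its lowest located minimum. On that footing the calculation finds a 4.1 kcal/mol barrier above the reactant at its lowest located minimum, in electronic energy at ωB97M-V/def2-TZVP//B3LYP-D3(BJ)/def2-SVP in the gas phase.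

A sceptic asks next about the zero. One molecule reacts here, on its own, and the end of the path offers a starting point as well. That starting point yields a 4.1 kcal/mol barrier above the minimum at the reactant end of the path, in electronic energy at ωB97M-V/def2-TZVP//B3LYP-D3(BJ)/def2-SVP in the gas phase.

Does the height depend on who computes the energy? Keeping the structures of the saddle point and of the minima on both sides as B3LYP-D3(BJ)/def2-SVP gave them, the barrier in electronic energy above the reactant at its lowest located minimum in the gas phase is 4.9 kcal/mol at B3LYP-D3(BJ)/def2-SVP, 6.4 kcal/mol at M06-2X/def2-TZVP, 4.8 kcal/mol at ωB97X-D/6-311+G(d,p), 5.3 kcal/mol at ωB97X-D/def2-TZVP and 4.1 kcal/mol at ωB97M-V/def2-TZVP.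

Each of these values needs a reference before it can be called a shift. With B3LYP-D3(BJ)/def2-SVP as the reference, M06-2X/def2-TZVP//B3LYP-D3(BJ)/def2-SVP gives a barrier, counted from the reactant at its lowest located minimum, that is 1.5 kcal/mol higher, in electronic energy in the gas phase. With B3LYP-D3(BJ)/def2-SVP as the reference, ωB97X-D/6-311+G(d,p)//B3LYP-D3(BJ)/def2-SVP moves the barrier, counted from the reactant at its lowest located minimum, by no more than 0.1 kcal/mol, in electronic energy in the gas phase: the two values count as about the same. With B3LYP-D3(BJ)/def2-SVP as the reference, ωB97X-D/def2-TZVP//B3LYP-D3(BJ)/def2-SVP moves the barrier, counted from the reactant at its lowest located minimum, by no more than 0.4 kcal/mol, in electronic energy in the gas phase: the two values count as about the same.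

What remains is the medium, and two continuum models of one solvent come up for inspection. At B3LYP-D3(BJ)/def2-SVP, in electronic energy, a conductor-like polarizable continuum model of acetonitrile in place of the gas phase moves the barrier, counted from the reactant at its lowest located minimum, by 0.3 kcal/mol: the two values count as about the same. At B3LYP-D3(BJ)/def2-SVP, in electronic energy, the SMD (solvation model based on density) continuum model of acetonitrile in place of the gas phase moves the barrier, counted from the reactant at its lowest located minimum, by 0.6 kcal/mol: the two values count as about the same.

A second solvent gets the same test. At B3LYP-D3(BJ)/def2-SVP, in electronic energy, a conductor-like polarizable continuum model of toluene in place of the gas phase moves the barrier, counted from the reactant at its lowest located minimum, by 0.2 kcal/mol: the two values count as about the same. At B3LYP-D3(BJ)/def2-SVP, in electronic energy, the SMD (solvation model based on density) continuum model of toluene in place of the gas phase moves the barrier, counted from the reactant at its lowest located minimum, by 0.6 kcal/mol: the two values count as about the same.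

Last comes the question of where the closure leads. The step has a reaction energy that comes to -51.6 kcal/mol between the minima at the two ends of the path, in electronic energy at B3LYP-D3(BJ)/def2-SVP in the gas phase. It also has a reaction energy that comes to -61.0 kcal/mol between the minima at the two ends of the path, in electronic energy at ωB97M-V/def2-TZVP//B3LYP-D3(BJ)/def2-SVP in the gas phase.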